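Let us put the step on the board and read it slowly: `N#C/[CH:9]=[CH:2]/[CH:5]=[CH2:4].C[C:1](c1ncco1)=[S:8]>>C[C@:1]1(c2ncco2)[CH2:4][CH:5]=[CH:2][C@H:9](C#N)[S:8]1`

Two bonds form, C4-C1 and C9-S8. Nothing else is cut apart, but the rest of the drawing has to reorganise as well: C1-S8 drops to a single bond, C4-C5 and C2-C9 each drop to a single bond, and C5-C2 rises to a double bond. We look at the partners in turn. In `[CH2:4]=[CH:5]/[CH:2]=[CH:9]/C#N`, C4 is the methylene end and C9 carries the cyano group. In `C[C:1](=[S:8])c1ncco1`, C1 carries a methyl group and the oxazole ring, and S8 is the sulfur of the thiocarbonyl group. The step drawn here, read from left to right, is a hetero-Diels-Alder reaction of a diene with a thiocarbonyl compound. At the saddle point, C1, S8, C9, C2, C5 and C4 form a ring of six atoms, and the shape is exo.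

We have one set of structures to work from. The saddle point and the minima on both sides are optimised at B3LYP-D3(BJ)/def2-SVP, and each other level we write up here is a single point on those geometries. So we have open questions on the board. How high is the barrier at the geometry's own level? What do the two single points give for this saddle point? And how far apart do the numbers lie from level to level?

Unless the sentence names something else, read every energy as electronic energy at B3LYP-D3(BJ)/def2-SVP in the gas phase and every barrier as measured from the separated molecules. We begin at the geometry's own level, where the calculation gives an 8.7 kcal/mol barrier above the separated molecules, in electronic energy at B3LYP-D3(BJ)/def2-SVP in the gas phase. The first single point brings a 20.8 kcal/mol barrier above the separated molecules, in electronic energy at B3LYP/6-31G(d)//B3LYP-D3(BJ)/def2-SVP in the gas phase. Next on the board comes the second single point, with an 11.3 kcal/mol barrier above the separated molecules, in electronic energy at M06-2X/6-31G(d)//B3LYP-D3(BJ)/def2-SVP in the gas phase.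

Now the reaction energies, in the same order of levels, for the whole passage from the two partners to the ring. The geometry's own level assigns the step a reaction energy that comes to -28.3 kcal/mol between the separate, relaxed molecules of the two sides, in electronic energy at B3LYP-D3(BJ)/def2-SVP in the gas phase. From the first single point we write down a reaction energy that comes to -15.4 kcal/mol between the separate, relaxed molecules of the two sides, in electronic energy at B3LYP/6-31G(d)//B3LYP-D3(BJ)/def2-SVP in the gas phase. The second single point brings a reaction energy that comes to -34.3 kcal/mol between the separate, relaxed molecules of the two sides, in electronic energy at M06-2X/6-31G(d)//B3LYP-D3(BJ)/def2-SVP in the gas phase.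

That leaves the shifts in the barrier against the geometry's own level, and we take them in the same order. From B3LYP-D3(BJ)/def2-SVP to B3LYP/6-31G(d)//B3LYP-D3(BJ)/def2-SVP the barrier, counted from the separated molecules, rises by 12.1 kcal/mol; both barriers are in electronic energy in the gas phase. For the second single point, from B3LYP-D3(BJ)/def2-SVP to M06-2X/6-31G(d)//B3LYP-D3(BJ)/def2-SVP the barrier, counted from the separated molecules, rises by 2.6 kcal/mol; both barriers are in electronic energy in the gas phase.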